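`c1ccc([C:7]#[N+:3][S-:1])cc1.c1csc([CH:9]=[CH2:4])c1`

A phenyl ring sits on C7 and a thienyl ring on C9 in the step as drawn: `c1ccc([C:7]#[N+:3][S-:1])cc1.c1csc([CH:9]=[CH2:4])c1>>c1ccc([C:7]2=[N:3][S:1][CH2:4][C@H:9]2c2cccs2)cc1`. C7 is triple-bonded to N3, which carries S1, with a formal plus on N3 and a formal minus on S1. C9 is double-bonded to C4, a bare methylene end. As drawn, from left to right, this step is a 1,3-dipolar cycloaddition of a nitrile sulfide to an alkene. C7-C9 and S1-C4 form in this step. C9-C4 drops to a single bond, and C7-N3 ends as a double bond. The product holds a five-membered ring with sulfur and nitrogen as neighbours.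

How high should the climb be? The forecaster reasoned that the dipole would have a small frontier gap. It judged that C7 would prefer the methylene end over the internal carbon C9, which should cost something. The forecaster expected the thienyl group on C9 to soften that penalty, and the phenyl on C7 should add only mild damping.

What should the whole step release? The forecaster reasoned that two new single bonds would replace two pi bonds. It expected the charge separation of the dipole to be quenched and the new ring to cost little. The lost conjugation of the vinyl group and a weak carbon-sulfur bond should be the only debits. A strongly negative reaction energy should result.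

How high is the climb in the calculation? Unless something else is named, barriers are counted from the separated molecules and given in electronic energy, in the gas phase, at ωB97M-V/def2-TZVP//B3LYP-D3(BJ)/def2-SVP. The calculation gives a 6.8 kcal/mol barrier at ωB97M-V/def2-TZVP//B3LYP-D3(BJ)/def2-SVP in the gas phase, in electronic energy, above the separated molecules. The blind forecast of 13.0 kcal/mol for the barrier in electronic energy above the separated molecules at ωB97M-V/def2-TZVP//B3LYP-D3(BJ)/def2-SVP in the gas phase proved 6.2 kcal/mol too high.

What does the kind of energy do to that number? Zero-point energy is the vibrational energy that a molecule keeps even in its lowest state. Adding it brings a 7.6 kcal/mol barrier at ωB97M-V/def2-TZVP//B3LYP-D3(BJ)/def2-SVP in the gas phase, in electronic energy with zero-point energy, above the separated molecules. Enthalpy stands at a 7.2 kcal/mol barrier at ωB97M-V/def2-TZVP//B3LYP-D3(BJ)/def2-SVP in the gas phase, in enthalpy, above the separated molecules. Free energy comes to a 20.4 kcal/mol barrier at ωB97M-V/def2-TZVP//B3LYP-D3(BJ)/def2-SVP in the gas phase, in free energy (harmonic, 1 atm), above the separated molecules. The treatment of the low modes gives a 21.4 kcal/mol barrier at ωB97M-V/def2-TZVP//B3LYP-D3(BJ)/def2-SVP in the gas phase, in free energy (low modes after Grimme, 1 atm), above the separated molecules. The change of standard state leaves an 18.5 kcal/mol barrier at ωB97M-V/def2-TZVP//B3LYP-D3(BJ)/def2-SVP in the gas phase, in free energy (harmonic, 1 M), above the separated molecules. With both changes in place, the calculation has a 19.5 kcal/mol barrier at ωB97M-V/def2-TZVP//B3LYP-D3(BJ)/def2-SVP in the gas phase, in free energy (low modes after Grimme, 1 M), above the separated molecules.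

What do other levels make of the same geometries? Level after level on the same structures (the saddle point and the minima on both sides, from B3LYP-D3(BJ)/def2-SVP), the barrier in electronic energy above the separated molecules in the gas phase reads 3.6 kcal/mol at B3LYP-D3(BJ)/def2-SVP, 17.2 kcal/mol at B3LYP/6-31G(d), 7.5 kcal/mol at M06-2X/6-31G(d), 2.2 kcal/mol at PBE0-D3(BJ)/def2-SVP and 6.8 kcal/mol at ωB97M-V/def2-TZVP. Taking them in turn, set against B3LYP-D3(BJ)/def2-SVP, B3LYP/6-31G(d)//B3LYP-D3(BJ)/def2-SVP raises the barrier, counted from the separated molecules, by 13.6 kcal/mol; both barriers are in electronic energy in the gas phase. Next, set against B3LYP-D3(BJ)/def2-SVP, M06-2X/6-31G(d)//B3LYP-D3(BJ)/def2-SVP raises the barrier, counted from the separated molecules, by 3.9 kcal/mol; both barriers are in electronic energy in the gas phase. Then, set against B3LYP-D3(BJ)/def2-SVP, PBE0-D3(BJ)/def2-SVP//B3LYP-D3(BJ)/def2-SVP lowers the barrier, counted from the separated molecules, by 1.4 kcal/mol; both barriers are in electronic energy in the gas phase.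

And a surrounding solvent? The barrier, counted from the separated molecules, rises by 2.9 kcal/mol on the way from the gas phase into a conductor-like polarizable continuum model of acetonitrile, at B3LYP-D3(BJ)/def2-SVP, in electronic energy; the barrier, counted from the separated molecules, rises by 3.5 kcal/mol on the way from the gas phase into the SMD (solvation model based on density) continuum model of acetonitrile, at B3LYP-D3(BJ)/def2-SVP, in electronic energy. For the other solvent, the barrier, counted from the separated molecules, rises by 1.5 kcal/mol on the way from the gas phase into a conductor-like polarizable continuum model of toluene, at B3LYP-D3(BJ)/def2-SVP, in electronic energy; the barrier, counted from the separated molecules, rises by 3.0 kcal/mol on the way from the gas phase into the SMD (solvation model based on density) continuum model of toluene, at B3LYP-D3(BJ)/def2-SVP, in electronic energy.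

Where does the step lead? The path ends at a -41.1 kcal/mol reaction energy at ωB97M-V/def2-TZVP//B3LYP-D3(BJ)/def2-SVP in the gas phase, in electronic energy, between the minima at the two ends of the path. The geometry's own level has a -30.4 kcal/mol reaction energy at B3LYP-D3(BJ)/def2-SVP in the gas phase, in electronic energy, between the minima at the two ends of the path. The two sides stand at a -49.8 kcal/mol reaction energy at ωB97M-V/def2-TZVP//B3LYP-D3(BJ)/def2-SVP in the gas phase, in electronic energy, between the separate, relaxed molecules of the two sides. The blind forecast of -50.0 kcal/mol for the reaction energy in electronic energy between the separate, relaxed molecules of the two sides at ωB97M-V/def2-TZVP//B3LYP-D3(BJ)/def2-SVP in the gas phase proved 0.2 kcal/mol too low, which counts as a hit.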